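Question: for the addition of `C=CC(=C)Br` to `CO/C=C/C=O`, how high is the barrier, how long are the two new bonds at the saddle point, and where on the way does that saddle point lie?

The forecaster could see the drawn structures, the list of bonds that change, the method and the medium. It saw no number from the calculation. The labelled reaction is `Br[C:5]([CH:4]=[CH2:1])=[CH2:2].CO/[CH:7]=[CH:6]/C=O>>CO[C@H:7]1[CH2:2][C:5](Br)=[CH:4][CH2:1][C@@H:6]1C=O`. To fix the names, partner A is `[CH2:1]=[CH:4][C:5](=[CH2:2])Br`, which bears C1, C2, C4 and C5, and partner B is `CO/[CH:7]=[CH:6]/C=O`, which bears C6 and C7. Reading the drawing, C1-C6 forms and C2-C7 forms, and the product holds a six-membered ring. C1-C4 drops to a single bond, C5-C2 drops to a single bond, C6-C7 drops to a single bond, and C4-C5 rises to a double bond. The bromine stands on C5, the aldehyde group on C6 and the methoxy group on C7. At the saddle point the reacting atoms make a ring of six, in the endo arrangement with the four-carbon unit s-cis.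

The forecaster reasoned that the aldehyde group pulls electron density out of the C6-C7 double bond while the methoxy group pushes density into it. It thought that these two effects would partly cancel, so that partner B should accept electrons less readily than a plain enal. The forecaster judged that the bromine would do nothing much for the donor strength of partner A. The barrier was therefore expected to lie above that of the unsubstituted pair, and the cost of bringing two molecules together was expected to add to the free energy.

On the lengths, the forecaster argued that the methoxy group would stabilise positive character at C7 once the other bond had begun to form. It expected C2-C7 to be the longer contact and C1-C6 the tighter one. The forecaster reasoned that the energy released by the reaction and the deactivation of partner B would pull in opposite directions, so that the saddle point should be neither near the start nor near the end.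

Now the computed geometry. In the optimised saddle-point structure one finds C1-C6 measuring 2.33 Å at the transition state. The forecast of 2.18 Å for C1-C6 is 0.15 Å shorter than the calculated value and counts as a hit. The other contact appears as C2-C7 measuring 2.14 Å. For this bond, the forecast of 2.38 Å for C2-C7 is 0.24 Å longer than the calculated value. The guess that C2-C7 would be the longer contact and C1-C6 the tighter one does not hold. When the ring is closed, the path ends with C1-C6 measuring 1.54 Å at the product end of the path and C2-C7 measuring 1.54 Å.

The next question is how the electrons have moved by that point. A word on definitions: the bond orders are of Wiberg's kind, in the IAO basis and the charges are IAO charges, at B3LYP-D3(BJ)/def2-SVP. The calculation assigns a bond order of 0.31 for C1-C6 at the transition state and a bond order of 0.42 for C2-C7. Within the old pi system it shows a bond order of 1.51 for C1-C4, a bond order of 1.44 for C5-C2 and a bond order of 1.34 for C6-C7. The middle bond of the four-carbon unit has a bond order of 1.37 for C4-C5. Between the two molecules, partner A has given up 0.04 e of charge at the transition state. The frontier orbitals can be read in both directions: the gap from the HOMO of partner A to the LUMO of partner B at B3LYP-D3(BJ)/def2-SVP, 5.3 eV, and the gap from the HOMO of partner B to the LUMO of partner A at B3LYP-D3(BJ)/def2-SVP, 5.4 eV, are about the same. As a measure of evenness the analysis returns a synchronicity of 0.83 at the transition state, and along the path the bonds change in one stage. Expressed as progress, the two forming bonds have made 37% of their change in bond order on average at the transition state. Regarding the place of the saddle point, the blind forecast that the transition state would be central does not hold: the saddle point is early.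

Energies come next, and their convention is this: what follows is free energy (low modes after Grimme, 1 atm) at ωB97M-V/def2-TZVP on geometries from B3LYP-D3(BJ)/def2-SVP in the gas phase wherever nothing else is named, with each barrier counted from the separated molecules. The bare electronic climb can be split into parts. Bending the molecules into their saddle-point shapes costs an electronic distortion energy of partner A of 21.4 kcal/mol at B3LYP-D3(BJ)/def2-SVP in the gas phase. For the second molecule the calculation has an electronic distortion energy of partner B of 14.9 kcal/mol at B3LYP-D3(BJ)/def2-SVP in the gas phase. Against these stands an electronic interaction energy of -19.7 kcal/mol between the two distorted partners at the transition state at B3LYP-D3(BJ)/def2-SVP in the gas phase. The result is a barrier in electronic energy above the separated molecules at B3LYP-D3(BJ)/def2-SVP in the gas phase that comes to 16.7 kcal/mol. Across the whole step the computed balance is a -21.1 kcal/mol reaction energy in free energy (low modes after Grimme, 1 atm) between the separate, relaxed molecules of the two sides at ωB97M-V/def2-TZVP//B3LYP-D3(BJ)/def2-SVP in the gas phase. The answer to the first part of the question is a barrier in free energy (low modes after Grimme, 1 atm) above the separated molecules at ωB97M-V/def2-TZVP//B3LYP-D3(BJ)/def2-SVP in the gas phase that comes to 38.3 kcal/mol. The blind forecast of 27.0 kcal/mol for the barrier in free energy (low modes after Grimme, 1 atm) above the separated molecules at ωB97M-V/def2-TZVP//B3LYP-D3(BJ)/def2-SVP in the gas phase lies 11.3 kcal/mol under the calculated value.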